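`c1ccc(Oc2ccc[c:2]([N+:7]#[C-:5])c2)cc1`

I start with the atoms around the reacting centre. Ring carbon C2 carries N7, and N7 is triple-bonded to the terminal carbon C5. N7 has a formal plus charge and C5 a formal minus charge. One ring carbon separates C2 from the carbon that bears the ether oxygen. A phenyl ring sits on the other side of that oxygen. The reaction as drawn is `c1ccc(Oc2ccc[c:2]([N+:7]#[C-:5])c2)cc1>>c1ccc(Oc2ccc[c:2]([C:5]#[N:7])c2)cc1`.

The step drawn here, read from left to right, is a rearrangement of an isocyanide to a nitrile.

I compare the two sides. On the right, C2 carries C5, and C5 is triple-bonded to N7. So C2-C5 forms and C2-N7 breaks. The ether oxygen and the phenyl ring are drawn the same on both sides, and I set them aside.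

The saddle point and the minima on both sides were optimised at B3LYP-D3(BJ)/def2-SVP in the gas phase. Every other level I use is a single point on those geometries. Three things are open. How high is this saddle point at each level? What reaction energy does each level give? How far does each single point lie from the level of the geometry?

Barriers are counted from the reactant at its lowest located minimum; unless something else is named they are given in electronic energy, in the gas phase, at B3LYP-D3(BJ)/def2-SVP. I begin where the geometry was found. The calculation gives a 42.2 kcal/mol barrier in electronic energy above the reactant at its lowest located minimum at B3LYP-D3(BJ)/def2-SVP in the gas phase. Now the single points. The one I take up next comes to a 38.8 kcal/mol barrier in electronic energy above the reactant at its lowest located minimum at B3LYP/6-31G(d)//B3LYP-D3(BJ)/def2-SVP in the gas phase. The second yields a 41.9 kcal/mol barrier in electronic energy above the reactant at its lowest located minimum at B3LYP/def2-SVP//B3LYP-D3(BJ)/def2-SVP in the gas phase. The third stands at a 38.1 kcal/mol barrier in electronic energy above the reactant at its lowest located minimum at M06-2X/def2-TZVP//B3LYP-D3(BJ)/def2-SVP in the gas phase.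

Now the two ends of the step. For the product against the reactant, I get a reaction energy of -19.2 kcal/mol in electronic energy between the separate, relaxed molecules of the two sides at B3LYP-D3(BJ)/def2-SVP in the gas phase. The single points, in the same order, begin with a reaction energy of -21.5 kcal/mol in electronic energy between the separate, relaxed molecules of the two sides at B3LYP/6-31G(d)//B3LYP-D3(BJ)/def2-SVP in the gas phase. Then I have a reaction energy of -19.4 kcal/mol in electronic energy between the separate, relaxed molecules of the two sides at B3LYP/def2-SVP//B3LYP-D3(BJ)/def2-SVP in the gas phase. The third entry is a reaction energy of -19.2 kcal/mol in electronic energy between the separate, relaxed molecules of the two sides at M06-2X/def2-TZVP//B3LYP-D3(BJ)/def2-SVP in the gas phase.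

That leaves the gaps in the barrier, and I keep the same order. Set against B3LYP-D3(BJ)/def2-SVP, B3LYP/6-31G(d)//B3LYP-D3(BJ)/def2-SVP lowers the barrier, counted from the reactant at its lowest located minimum, by 3.4 kcal/mol, both in electronic energy in the gas phase. I move on to the second gap. Set against B3LYP-D3(BJ)/def2-SVP, B3LYP/def2-SVP//B3LYP-D3(BJ)/def2-SVP moves the barrier, counted from the reactant at its lowest located minimum, by 0.3 kcal/mol, which counts as about the same, both in electronic energy in the gas phase. Now the third gap. Set against B3LYP-D3(BJ)/def2-SVP, M06-2X/def2-TZVP//B3LYP-D3(BJ)/def2-SVP lowers the barrier, counted from the reactant at its lowest located minimum, by 4.1 kcal/mol, both in electronic energy in the gas phase.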